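For the step `COC/[CH:8]=[N+:1]1\CCC(=O)[N-:6]1.C[N:5]=[CH2:3]>>COC[C@@H:8]1[N:1]2CCC(=O)[N:6]2[N:5](C)[CH2:3]1`, what number is "the barrier", and how does that number depend on the way it is counted?

Two bonds have to be made, C8-C3 and N6-N5. C8-N1 drops to a single bond, and C3-N5 drops to a single bond. N1 carries a formal positive charge and N6 a formal negative one; in the product both are neutral. The five-membered ring of the starting molecule stays, and the product holds a second five-membered ring, fused to it along the nitrogen-nitrogen bond. C8 keeps its methoxymethyl group, and N5 keeps its methyl group. The saddle point in question has the endo shape.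

The step drawn here, read from left to right, is a 1,3-dipolar cycloaddition of an azomethine imine to an imine. This way round is one of two ways in which these two partners could add; calculation alone does not settle which way such partners take in an experiment.

How high is this saddle point? How far does its height move from one kind of energy to the next, and from one level of theory to the next? Where does the step end?

An answer needs a convention. What follows is electronic energy at ωB97M-V/def2-TZVP on geometries from B3LYP-D3(BJ)/def2-SVP in the gas phase, with each barrier counted from the separated molecules, wherever nothing else is named. The calculation finds for this saddle point a barrier of 20.9 kcal/mol above the separated molecules, in electronic energy at ωB97M-V/def2-TZVP//B3LYP-D3(BJ)/def2-SVP in the gas phase.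

Keeping the level and the medium, the kind of energy is the first thing to vary. With zero-point energy included, the step has a barrier of 22.4 kcal/mol above the separated molecules, in electronic energy with zero-point energy at ωB97M-V/def2-TZVP//B3LYP-D3(BJ)/def2-SVP in the gas phase. Enthalpy gives a barrier of 21.7 kcal/mol above the separated molecules, in enthalpy at ωB97M-V/def2-TZVP//B3LYP-D3(BJ)/def2-SVP in the gas phase. Free energy comes next, and the harmonic treatment yields a barrier of 35.3 kcal/mol above the separated molecules, in free energy (harmonic, 1 atm) at ωB97M-V/def2-TZVP//B3LYP-D3(BJ)/def2-SVP in the gas phase.

The treatment of low modes after Grimme places the entropy of each vibration between that of a harmonic oscillator and that of a free rotor, the closer to the rotor the softer the vibration, while zero-point energy and enthalpy stay harmonic. With that treatment, the step has a barrier of 35.5 kcal/mol above the separated molecules, in free energy (low modes after Grimme, 1 atm) at ωB97M-V/def2-TZVP//B3LYP-D3(BJ)/def2-SVP in the gas phase. The other standard state gives a barrier of 33.4 kcal/mol above the separated molecules, in free energy (harmonic, 1 M) at ωB97M-V/def2-TZVP//B3LYP-D3(BJ)/def2-SVP in the gas phase for the harmonic treatment. For the treatment after Grimme, it gives a barrier of 33.6 kcal/mol above the separated molecules, in free energy (low modes after Grimme, 1 M) at ωB97M-V/def2-TZVP//B3LYP-D3(BJ)/def2-SVP in the gas phase.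

Now the geometries stay fixed and the level of theory changes. The barrier in electronic energy above the separated molecules in the gas phase, always with the saddle point and the minima on both sides as optimised at B3LYP-D3(BJ)/def2-SVP, comes to 14.6 kcal/mol at B3LYP-D3(BJ)/def2-SVP, 20.1 kcal/mol at B3LYP-D3(BJ)/def2-TZVP, 12.6 kcal/mol at PBE0-D3(BJ)/def2-SVP, 19.1 kcal/mol at ωB97X-D/6-311+G(d,p) and 20.9 kcal/mol at ωB97M-V/def2-TZVP. Set against the level of the geometries, a change of basis set alone has this effect: going from B3LYP-D3(BJ)/def2-SVP to B3LYP-D3(BJ)/def2-TZVP//B3LYP-D3(BJ)/def2-SVP, in electronic energy in the gas phase, raises the barrier, counted from the separated molecules, by 5.5 kcal/mol. A change of functional alone is the next comparison, and here going from B3LYP-D3(BJ)/def2-SVP to PBE0-D3(BJ)/def2-SVP//B3LYP-D3(BJ)/def2-SVP, in electronic energy in the gas phase, lowers the barrier, counted from the separated molecules, by 2.0 kcal/mol. Functional and basis set both change in the last comparison, where going from B3LYP-D3(BJ)/def2-SVP to ωB97X-D/6-311+G(d,p)//B3LYP-D3(BJ)/def2-SVP, in electronic energy in the gas phase, raises the barrier, counted from the separated molecules, by 4.5 kcal/mol.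

There remains the end of the step. The path closes with a reaction energy of -4.0 kcal/mol between the minima at the two ends of the path, in electronic energy at B3LYP-D3(BJ)/def2-SVP in the gas phase. The step has a reaction energy of -8.0 kcal/mol between the minima at the two ends of the path, in electronic energy at ωB97M-V/def2-TZVP//B3LYP-D3(BJ)/def2-SVP in the gas phase.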